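The ring of atoms in which the bonds change is the thing to pin down, and the reaction as drawn shows where to look: `CC/[CH:9]=[N+:3](/C)[O-:8].C/[CH:2]=[CH:7]/CC#N>>CC[C@H:9]1[N:3](C)[O:8][C@@H:2](C)[C@@H:7]1CC#N`. C9 carries the ethyl group and is doubly bonded to N3, which carries a methyl group and a formal positive charge. O8, attached to N3, carries the formal negative charge. On the other partner, C2 carries a methyl group, C7 carries a methylene with the cyano group, and a double bond joins the two. Two bonds form, C9-C7 and O8-C2. C9-N3 drops to a single bond, and so does C7-C2. At the saddle point the reacting atoms C9, N3, O8, C2 and C7 form a ring of five atoms, and the shape is exo, with the methyl group as the reference. As drawn, from left to right, this step is a 1,3-dipolar cycloaddition of a nitrone to an alkene.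

All of this comes from the drawing; a height has to come from a calculation. The saddle point and the minima on both sides were optimised at B3LYP-D3(BJ)/def2-SVP, and every other level here is a single point on those geometries. What has to be asked of each further level? How far does it shift the barrier from the geometry's own level, and in which direction? And what barrier stands at each level once that is known? The terms must be fixed before any number: the level is B3LYP-D3(BJ)/def2-SVP in the gas phase, the energies are given in electronic energy and a barrier is counted from the separated molecules, unless something else is named.

What does M06-2X/6-31G(d) do to the barrier? For this saddle point, set against B3LYP-D3(BJ)/def2-SVP, M06-2X/6-31G(d)//B3LYP-D3(BJ)/def2-SVP raises the barrier, counted from the separated molecules, by 1.4 kcal/mol; both barriers are in electronic energy in the gas phase. And PBE0-D3(BJ)/def2-TZVP? Here, set against B3LYP-D3(BJ)/def2-SVP, PBE0-D3(BJ)/def2-TZVP//B3LYP-D3(BJ)/def2-SVP raises the barrier, counted from the separated molecules, by 3.4 kcal/mol; both barriers are in electronic energy in the gas phase. The remaining question of this kind concerns ωB97X-D/def2-TZVP. For this step, set against B3LYP-D3(BJ)/def2-SVP, ωB97X-D/def2-TZVP//B3LYP-D3(BJ)/def2-SVP raises the barrier, counted from the separated molecules, by 7.1 kcal/mol; both barriers are in electronic energy in the gas phase.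

A shift leaves the height itself open, and a sceptic wants each height stated. The calculation gives this saddle point a barrier of 8.4 kcal/mol above the separated molecules, in electronic energy at B3LYP-D3(BJ)/def2-SVP in the gas phase. The next level in line assigns it a barrier of 9.8 kcal/mol above the separated molecules, in electronic energy at M06-2X/6-31G(d)//B3LYP-D3(BJ)/def2-SVP in the gas phase. The third level gives the step a barrier of 11.8 kcal/mol above the separated molecules, in electronic energy at PBE0-D3(BJ)/def2-TZVP//B3LYP-D3(BJ)/def2-SVP in the gas phase. The fourth level gives it a barrier of 15.5 kcal/mol above the separated molecules, in electronic energy at ωB97X-D/def2-TZVP//B3LYP-D3(BJ)/def2-SVP in the gas phase.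

What remains to be known is the energy of the whole step, from the two starting molecules to the ring product. The geometry's own level assigns it a -30.1 kcal/mol reaction energy between the separate, relaxed molecules of the two sides, in electronic energy at B3LYP-D3(BJ)/def2-SVP in the gas phase. The next level in line assigns a -39.9 kcal/mol reaction energy between the separate, relaxed molecules of the two sides, in electronic energy at M06-2X/6-31G(d)//B3LYP-D3(BJ)/def2-SVP in the gas phase. The third level gives a -31.7 kcal/mol reaction energy between the separate, relaxed molecules of the two sides, in electronic energy at PBE0-D3(BJ)/def2-TZVP//B3LYP-D3(BJ)/def2-SVP in the gas phase. The fourth level gives a -30.9 kcal/mol reaction energy between the separate, relaxed molecules of the two sides, in electronic energy at ωB97X-D/def2-TZVP//B3LYP-D3(BJ)/def2-SVP in the gas phase.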